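`CC(=O)[CH:4]=[N+:7]=[N-:5].C[Si](C)(C)OC[C:8]#[CH:2]`

What does a single group on C4 do to the barrier of a ring closure? Look at the reaction as drawn for the acetyl member: `CC(=O)[CH:4]=[N+:7]=[N-:5].C[Si](C)(C)OC[C:8]#[CH:2]>>CC(=O)[C@H:4]1[N:7]=[N:5][C:8](CO[Si](C)(C)C)=[CH:2]1`. Read it atom by atom, class. C4 carries the acetyl group and a hydrogen, and it is double-bonded to N7, which is joined to N5. The partner, `[CH:2]#[C:8]CO[Si](C)(C)C`, brings the triple bond C2-C8, with the silicon-bearing chain on C8. Two bonds form, C4-C2 and N5-C8, so a ring of five atoms closes. C4-N7 drops to a single bond, and C2-C8 drops to a double bond.

Now make the one change: `C[CH:4]=[N+:7]=[N-:5]` stands in place of `CC(=O)[CH:4]=[N+:7]=[N-:5]`, a methyl group where the acetyl group was, and the partner stays untouched. Where does that change sit? Directly on C4, an atom that gains a bond. Several questions are now open. How high is each barrier? What happens at C4-C2, the new bond on that very atom? What happens at N5-C8, at the other end of the new ring?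

Energy comes first, with one convention to carry along: unless something else is named, barriers are counted from the separated molecules and given in electronic energy, in the gas phase, at ωB97M-V/def2-TZVP//B3LYP-D3(BJ)/def2-SVP. What does the swap do? Going from the acetyl member to the methyl member lowers the barrier in electronic energy above the separated molecules at ωB97M-V/def2-TZVP//B3LYP-D3(BJ)/def2-SVP in the gas phase by 4.3 kcal/mol, from 16.3 kcal/mol to 12.0 kcal/mol.

Now go to the transition states, one member beside the other. For anything on how far a bond has travelled, you need a second convention: bond orders are Wiberg bond orders in the IAO basis, at B3LYP-D3(BJ)/def2-SVP. Where on the path does each saddle point stand? The transition state is early in both members. The group stands on C4. The bond to ask about next is C4-C2, and then N5-C8. How far has each come? The two members are about the same in the mean share of their change in bond order that the two forming bonds have made, the share of its change in bond order that C4-C2 has made and the share of its change in bond order that N5-C8 has made, all at the transition state.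

What, then, differs? Ask how evenly the two new bonds grow in each member. The synchronicity at the transition state of the acetyl member, 0.87, is larger than that at the transition state of the methyl member, 0.80. Next, look at where the step ends, with the ring closed and the molecules relaxed. The reaction energy in electronic energy between the separate, relaxed molecules of the two sides at ωB97M-V/def2-TZVP//B3LYP-D3(BJ)/def2-SVP in the gas phase for the methyl member, -61.2 kcal/mol, is lower than that for the acetyl member, -50.8 kcal/mol. One check remains, and you can judge it yourself: what do the barriers look like at the level used for the geometries? The barrier in electronic energy above the separated molecules at B3LYP-D3(BJ)/def2-SVP in the gas phase for the acetyl member, 12.6 kcal/mol, is higher than that for the methyl member, 8.6 kcal/mol.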